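In `c1cncc(/[N:5]=[CH:1]/[CH:2]=[CH:7]\[CH3:8])c1>>c1cncc([NH:5]/[CH:1]=[CH:2]\[CH:7]=[CH2:8])c1` the bonds to be made and broken are H8-N5, which forms, and H8-C8, which breaks. As drawn, from left to right, this step is a [1,5] sigmatropic shift of hydrogen from a methyl group, cis to the imine carbon and facing the lone pair of nitrogen, to the nitrogen of a 1-azadiene, giving a dienamine. The reactant is an open-chain imine with a pyridine ring on its nitrogen. N5 bears no hydrogen; it is bonded to the ring carbon meta to the ring nitrogen and doubly bonded to C1, and the drawing places the ring carbon and C2 trans across that double bond. C1 is joined to C2, C2 is doubly bonded to C7, and C7 is joined to the methyl carbon C8. C1, C2 and C7 each bear one hydrogen, and C8 bears three, H8 among them. As H8 passes from C8 to N5, the drawn double bonds change places. C1-N5 drops to a single bond, and C2-C1 rises to a double bond. C7-C2 drops to a single bond, and C8-C7 rises to a double bond. The product is a secondary amine: N5 now bears the former H8, C8 is a methylene end with two hydrogens, and the new double bond C2-C1 is drawn with N5 and C7 cis. B3LYP-D3(BJ)/def2-SVP for energies, geometries and harmonic frequencies alike, an ideal gas at 298.15 K and 1 atm; in this class one molecule passes through the saddle point, and barriers count from the reactant at its lowest located minimum. A free energy of activation holds more than the electronic barrier: the changes in zero-point energy and thermal enthalpy, and the entropy change times minus the temperature. This step has an electronic barrier of 26.5 kcal/mol; in free energy it stands at 24.8 kcal/mol: a correction of -1.7 kcal/mol. In the 193 steps counted for this class the median correction is -1.8 kcal/mol, four in five from -2.2 kcal/mol to -1.2 kcal/mol; this step's correction lies inside that range. To estimate a further step of this class, take 1.8 kcal/mol off its electronic barrier and expect to be within 0.6 kcal/mol, as for at least four in five counted steps. What the median correction gives here, 24.7 kcal/mol, misses the computed 24.8 kcal/mol by 0.1 kcal/mol: inside the margin.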